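Start from the drawing: `c1coc(-[c:8]2cc[c:9]([O:6][CH2:11][CH:4]=[CH2:7])[cH:5][cH:1]2)n1>>C1=C[C:8](c2ncco2)=[CH:1][C@@H:5]([CH2:7][CH:4]=[CH2:11])[C:9]1=[O:6]`. C9 of the benzene ring carries O6, and O6 carries the allyl group, which runs C11, C4, C7. C5 is the ring carbon next to C9 and has one hydrogen; C1 is the next ring carbon along and also has one hydrogen. C8, opposite C9 in the ring, bears the oxazole ring. In the product, C5 holds the allyl group through C7 and keeps its hydrogen, C9 is a ketone carbon, and the six-membered ring is a benzene ring no longer.

Reading the two sides against each other, C5-C7 forms and O6-C11 breaks. C9-O6 rises to a double bond, C11-C4 rises to a double bond, and C4-C7 drops to a single bond. As drawn, from left to right, this step is a Claisen-type [3,3]-sigmatropic rearrangement of an allyl vinyl or allyl aryl ether, sulfide or amine. At the saddle point, six of the eight labelled atoms form a ring in a boat shape: they lie roughly as in the boat form of cyclohexane, not as in its chair form.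

The saddle point and the minima on both sides were optimised at B3LYP-D3(BJ)/def2-SVP in the gas phase, and each other level here is a single point on those structures. Which way does each of those levels shift the barrier, and by how much? What barrier stands at each level? And what reaction energy goes with each?

Unless something else is named, an energy here is an electronic energy at B3LYP-D3(BJ)/def2-SVP in the gas phase and a barrier is counted from the reactant at its lowest located minimum. Same functional, other basis set: going from B3LYP-D3(BJ)/def2-SVP to B3LYP-D3(BJ)/6-31G(d)//B3LYP-D3(BJ)/def2-SVP, in electronic energy in the gas phase, lowers the barrier, counted from the reactant at its lowest located minimum, by 1.6 kcal/mol. Now functional and basis set both change: going from B3LYP-D3(BJ)/def2-SVP to M06-2X/6-311+G(d,p)//B3LYP-D3(BJ)/def2-SVP, in electronic energy in the gas phase, raises the barrier, counted from the reactant at its lowest located minimum, by 7.1 kcal/mol. The same functional on another basis set comes next: going from B3LYP-D3(BJ)/def2-SVP to M06-2X/6-31G(d)//B3LYP-D3(BJ)/def2-SVP, in electronic energy in the gas phase, raises the barrier, counted from the reactant at its lowest located minimum, by 9.4 kcal/mol. Back on the basis set of the geometry's own level, with a change of functional alone, going from B3LYP-D3(BJ)/def2-SVP to PBE0-D3(BJ)/def2-SVP//B3LYP-D3(BJ)/def2-SVP, in electronic energy in the gas phase, raises the barrier, counted from the reactant at its lowest located minimum, by 4.1 kcal/mol. One further functional on that basis set remains: going from B3LYP-D3(BJ)/def2-SVP to ωB97X-D/def2-SVP//B3LYP-D3(BJ)/def2-SVP, in electronic energy in the gas phase, raises the barrier, counted from the reactant at its lowest located minimum, by 8.8 kcal/mol.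

For the climb itself, keeping the structures of the saddle point and of the minima on both sides as B3LYP-D3(BJ)/def2-SVP gave them, the barrier in electronic energy above the reactant at its lowest located minimum in the gas phase is 38.2 kcal/mol at B3LYP-D3(BJ)/def2-SVP, 36.6 kcal/mol at B3LYP-D3(BJ)/6-31G(d), 45.3 kcal/mol at M06-2X/6-311+G(d,p), 47.6 kcal/mol at M06-2X/6-31G(d), 42.3 kcal/mol at PBE0-D3(BJ)/def2-SVP and 47.0 kcal/mol at ωB97X-D/def2-SVP.

Now the reaction energy, level by level in that same order. For the two levels with the geometry's own functional, the calculation has an 11.3 kcal/mol reaction energy at B3LYP-D3(BJ)/def2-SVP in the gas phase, in electronic energy, between the reactant and the product, each at its lowest located minimum and a 10.4 kcal/mol reaction energy at B3LYP-D3(BJ)/6-31G(d)//B3LYP-D3(BJ)/def2-SVP in the gas phase, in electronic energy, between the reactant and the product, each at its lowest located minimum. The next pair of levels brings an 11.3 kcal/mol reaction energy at M06-2X/6-311+G(d,p)//B3LYP-D3(BJ)/def2-SVP in the gas phase, in electronic energy, between the reactant and the product, each at its lowest located minimum and a 12.8 kcal/mol reaction energy at M06-2X/6-31G(d)//B3LYP-D3(BJ)/def2-SVP in the gas phase, in electronic energy, between the reactant and the product, each at its lowest located minimum. Closing the list are a 10.9 kcal/mol reaction energy at PBE0-D3(BJ)/def2-SVP//B3LYP-D3(BJ)/def2-SVP in the gas phase, in electronic energy, between the reactant and the product, each at its lowest located minimum and a 10.0 kcal/mol reaction energy at ωB97X-D/def2-SVP//B3LYP-D3(BJ)/def2-SVP in the gas phase, in electronic energy, between the reactant and the product, each at its lowest located minimum.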